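`FC(F)(F)[C:9]#[N+:7][O-:3].O=C(C(F)(F)F)[C:1]1=[CH:2]CCC1`

How do the bonds change when these two molecules join?

Let us begin with the ring of atoms in which the bonds change. It has five members: C9, N7 and O3 come from one molecule, C1 and C2 from the other. The reaction as drawn is `FC(F)(F)[C:9]#[N+:7][O-:3].O=C(C(F)(F)F)[C:1]1=[CH:2]CCC1>>O=C(C(F)(F)F)[C@:1]12CCC[C@H:2]1[O:3][N:7]=[C:9]2C(F)(F)F`. The step drawn here, read from left to right, is a 1,3-dipolar cycloaddition of a nitrile oxide to an alkene.

Take the two molecules in turn. One is `FC(F)(F)[C:9]#[N+:7][O-:3]`. Its chain of atoms runs from C9 through N7 to O3. C9 carries a trifluoromethyl group, N7 has a formal positive charge and O3 a formal negative one. The other molecule is `O=C(C(F)(F)F)[C:1]1=[CH:2]CCC1`. Its ring holds the double bond C1-C2. C1 also carries a carbonyl group, and the carbon of that group bears a trifluoromethyl group of its own. C2 carries one hydrogen.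

Now read across to the right-hand side of the reaction. C9 is joined to C1 and O3 is joined to C2, so two new bonds form, C9-C1 and O3-C2, and a new ring closes through C9, N7, O3, C2 and C1. C1-C2 drops to a single bond. C9-N7 is drawn triple on the left and double on the right. C1 now has four bonds to carbon, and C2 keeps its hydrogen. At the transition state the carbonyl group on C1 is s-trans: its oxygen lies on the side of its bond to C1 away from the double bond C1-C2.

With the structures read, we can follow the path from the reactant end. The setting, unless another is named: electronic energy, B3LYP-D3(BJ)/def2-SVP, the gas phase, with a barrier measured from the complex of the two partners. Charges are IAO charges and bond orders are Wiberg bond orders in the IAO basis.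

Look at the forming bonds C9-C1 and O3-C2: once 26% of the stretch of the path in which the bonds change lies behind, the electronic energy at B3LYP-D3(BJ)/def2-SVP in the gas phase has come to 12.7 kcal/mol above the complex of the two partners; C9-C1 measures 2.34 Å (bond order 0.18), O3-C2 measures 2.34 Å (0.18).

Where does the transition state lie? The transition state comes at 32% of the stretch of the path in which the bonds change.

How high is the barrier? The climb comes out as a barrier of 13.0 kcal/mol in electronic energy above the complex of the two partners at B3LYP-D3(BJ)/def2-SVP in the gas phase. Beside it stands a barrier of 15.3 kcal/mol in electronic energy above the complex of the two partners at ωB97M-V/def2-TZVP//B3LYP-D3(BJ)/def2-SVP in the gas phase.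

How much of their change have the two forming bonds made at that transition state? The two forming bonds have made 26% of their change in bond order at the transition state, on average: by that measure (under 40% early, over 60% late) it is early; where it lies on the way, in per cent of the stretch, is another measure. The path has a single stage.

Now take C9-C1 and O3-C2 again: once 74% of the stretch of the path in which the bonds change lies behind, the electronic energy at B3LYP-D3(BJ)/def2-SVP in the gas phase has come to 8.1 kcal/mol below the complex of the two partners; C9-C1 measures 1.80 Å (bond order 0.77), O3-C2 measures 1.87 Å (0.66).

The path goes on beyond the point at 74% of that stretch: the energy there is still 30.0 kcal/mol above the minimum at the product end of the path. The calculation gives a reaction energy of -38.1 kcal/mol in electronic energy between the minima at the two ends of the path at B3LYP-D3(BJ)/def2-SVP in the gas phase. On the same geometries the more reliable ωB97M-V/def2-TZVP gives this step a reaction energy of -46.9 kcal/mol.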